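`[CH2:8]=[NH+:9][CH2-:6].Clc1ccc(C[C:7]#[CH:1])cc1`

Which of the bonds among C1, C6, C7, C8 and N9 have to be made, and which broken, in `[CH2:8]=[NH+:9][CH2-:6].Clc1ccc(C[C:7]#[CH:1])cc1>>Clc1ccc(C[C:7]2=[CH:1][CH2:8][NH:9][CH2:6]2)cc1`? The step drawn here, read from left to right, is a 1,3-dipolar cycloaddition of an azomethine ylide to an alkyne. On the left stands a chain of three heavy atoms: C8 carries two hydrogens and is double-bonded to N9, N9 carries one hydrogen and the formal positive charge, and C6, joined to N9 by a single bond, carries two hydrogens and the formal negative charge. The two charges cancel, so this molecule is neutral overall. Its partner holds a carbon-carbon triple bond, C1-C7, at the end of its chain. C1 bears one hydrogen; C7 bears a methylene group, and that methylene links to a benzene ring with chlorine in the para position. The new bonds on the product side are C8-C1 and C6-C7. The two molecules join into one product, whose five-membered ring contains C7, C1, C8, N9 and C6. No bond between labelled atoms is gone from the drawing. C8-N9 drops to a single bond, and neither C6 nor N9 bears a formal charge in the product. C1-C7 is drawn double on the product side. Electronic energies in the gas phase are used throughout; each reaction energy is taken between the separate, relaxed molecules of the two sides; only the level of the energy changes: the geometries are those of B3LYP-D3(BJ)/def2-SVP. The reaction energy of this step is -84.4 kcal/mol at B3LYP-D3(BJ)/def2-SVP, -78.6 kcal/mol at B3LYP-D3(BJ)/def2-TZVP: the reaction energy shifts by +5.8 kcal/mol. In this class, with 482 steps counted, shifts run from +5.8 kcal/mol to +8.2 kcal/mol in eight cases of ten, with a median of +7.2 kcal/mol; this step, one of those counted, lies at the lower end of that span. As to a further step of the class, add 7.2 kcal/mol to the value at B3LYP-D3(BJ)/def2-SVP, and the result estimates its reaction energy at B3LYP-D3(BJ)/def2-TZVP, with a margin of 1.4 kcal/mol (how far the span above reaches from its median); what the margin covers is the shift's spread among the counted steps, not the error of either level. Worked on this step, -84.4 kcal/mol plus 7.2 kcal/mol makes -77.2 kcal/mol; at B3LYP-D3(BJ)/def2-TZVP the calculation gives -78.6 kcal/mol; 1.4 kcal/mol apart, inside the margin.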